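Two reactions to keep side by side: the oxazol-2-yl member `C[C:9]1=[C:5](c2ncco2)[CH2:3][C:6](=[O:7])[CH2:8]1>>C[C:9]([C:5](c1ncco1)=[CH2:3])=[CH2:8].[C-:6]#[O+:7]` and the 2-chlorophenyl member `C[C:9]1=[C:5](c2ccccc2Cl)[CH2:3][C:6](=[O:7])[CH2:8]1>>C[C:9]([C:5](c1ccccc1Cl)=[CH2:3])=[CH2:8].[C-:6]#[O+:7]`.

The two reactions shown share their class: either one, taken from left to right as drawn, is a cheletropic loss of carbon monoxide from a cyclic ketone to a diene.

The single change between the two: the group on C5, an oxazol-2-yl ring in the oxazol-2-yl member and a 2-chlorophenyl ring in the 2-chlorophenyl member. Left-hand side, both members: one molecule, a five-membered ring of C3, C5, C9, C8 and C6, with C6 as the ketone carbon bearing O7 and a double bond between C5 and C9. Right-hand side: two molecules, an open-chain diene with C3 and C8 as its methylene ends, and carbon monoxide made of C6 and O7. Two bonds break, the same two in both members: C3-C6 and C8-C6, the two ring bonds of C6. No bond forms between atoms that are apart on the left-hand side. Between atoms already bonded, C3-C5 rises to a double bond, C9-C8 rises to a double bond, C5-C9 drops to a single bond, and C6-O7 rises to a triple bond. The changed group sits on a reacting atom on both sides: on C5, in the ring as a neighbour of C3 and C9, and in the diene as a substituent on one of its two inner carbons.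

Structures are not part of the comparison: reactants and products are those optimised at B3LYP-D3(BJ)/def2-SVP for both levels; neither the kind of energy nor the medium changes: each number is an electronic reaction energy in the gas phase; lower means more negative or less positive, and a lower member is named only where the two differ by more than 1.0 kcal/mol; right-hand side less left-hand side, taken between the separate, relaxed molecules of the two sides: that is either member's reaction energy.

Taken at B3LYP-D3(BJ)/def2-SVP, the reaction energy is 35.8 kcal/mol in the oxazol-2-yl member's case and 32.8 kcal/mol in the 2-chlorophenyl member's: a difference of 3.0 kcal/mol, and the 2-chlorophenyl member lies lower.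

The oxazol-2-yl member has a reaction energy of 29.1 kcal/mol at ωB97M-V/def2-TZVP, the 2-chlorophenyl member one of 27.0 kcal/mol: a difference of 2.1 kcal/mol, and the 2-chlorophenyl member lies lower.

The difference, the 2-chlorophenyl member's reaction energy less the oxazol-2-yl member's, is itself a reaction energy: that of a formal exchange, the 2-chlorophenyl member's reaction run forwards and the oxazol-2-yl member's run backwards.

The oxazol-2-yl member's reaction energy shifts by -6.7 kcal/mol between B3LYP-D3(BJ)/def2-SVP and ωB97M-V/def2-TZVP; the 2-chlorophenyl member's shifts by -5.8 kcal/mol: the difference goes from -3.0 kcal/mol to -2.1 kcal/mol, a change of 0.9 kcal/mol.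

For 320 counted pairs from 264 reactions of the class, the median sizes are 4.5 kcal/mol for the shift of a reaction energy and 0.5 kcal/mol for the change of a difference; in eight pairs out of ten the change stays at 1.1 kcal/mol or less; a lower member is named at B3LYP-D3(BJ)/def2-SVP in 192 pairs; at ωB97M-V/def2-TZVP that member stays lower in 148, gives way in none, and the call is too close in 44; the pairs counted for the class include this pair.

If a pair is a new one of this class, take the difference as it stands at B3LYP-D3(BJ)/def2-SVP and use that value at ωB97M-V/def2-TZVP: eight pairs out of ten stay within 1.1 kcal/mol; the lower member stays the lower in 148 of 192 pairs that can be ranked; for a single reaction energy the median shift is 4.5 kcal/mol: at least twice a difference's 0.5 kcal/mol; what is measured is the change of level, not the error of either level.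

The rule, applied to this pair, misses by 0.9 kcal/mol, within the 1.1 kcal/mol allowed; the ranking is the same both times: the 2-chlorophenyl member lies lower at B3LYP-D3(BJ)/def2-SVP and at ωB97M-V/def2-TZVP.

How often such an estimate holds was counted on some computed cases of the class; for further cases it may hold less often.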